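Seeing `CN(C)C(=O)C[C:3](=[O:2])[CH2:8][SiH3:4]>>CN(C)C(=O)C[C:3]([O:2][SiH3:4])=[CH2:8]`, one thinks at once of the silyl group: it stands on C8 on the left and on O2 on the right. The dimethylamide end of the chain is drawn alike on both sides. Si4-O2 forms and Si4-C8 breaks, while C8-C3 rises to a double bond and C3-O2 drops to a single bond.

The step drawn here, read from left to right, is a 1,3-shift of a silyl group from carbon to oxygen.

What kind of event should this be? The forecaster pictured one unimolecular shift. It reasoned that silicon could expand its coordination and bridge C8 and O2. The forecaster concluded that silicon should stand roughly midway between the two ends, and that the transition state should be central.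

How high should the climb be? The forecaster argued that the shift should pay for three things: a fairly strong silicon-carbon bond to break, a carbonyl pi bond to disrupt and a geometry pinched into a small ring. It reasoned that the side chain should matter only through mild inductive effects, and that the bare silyl group should not slow the approach to oxygen.

How long should the partial bonds be? The forecaster reasoned that the two should keep the offset of their equilibrium lengths, with the bond to oxygen the shorter of the two.

How long are those bonds in the calculation? Turning to the bond that breaks, the calculation has Si4-C8 at 1.91 Å at the reactant end of the path and Si4-C8 at 2.25 Å at the transition state. The forecast of 2.25 Å for Si4-C8 is exactly the calculated value and counts as a hit. The bond that forms comes next, with Si4-O2 at 1.69 Å at the product end of the path and Si4-O2 at 1.93 Å at the transition state. The forecast of 1.95 Å for Si4-O2 is 0.02 Å longer than the calculated value and counts as a hit.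

By bond order is meant the Wiberg bond order in the IAO basis, by charge the IAO charge, at B3LYP-D3(BJ)/def2-SVP. How far, then, have the bonds come at the transition state? The optimised structure carries a bond order of 0.44 for Si4-O2 at the transition state and a bond order of 0.41 for Si4-C8. Beside them stand a bond order of 1.38 for C8-C3 and a bond order of 1.35 for C3-O2. Si4-O2 has made 55% of its change in bond order, and Si4-C8 has made 54% of its change in bond order. The two forming and breaking bonds have made 55% of their change in bond order on average. Along the path the bonds change in one stage. The blind forecast that the transition state would be central holds: the transition state is central.

And the charges? The calculation places 0.65 e on Si4 at the reactant end of the path and 0.76 e on Si4 at the transition state. Oxygen carries -0.42 e on O2 at the reactant end of the path and -0.51 e on O2 at the transition state. The methylene carbon carries -0.57 e on C8 at the reactant end of the path and -0.52 e on C8 at the transition state.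

What remains is the energy. The level is ωB97M-V/def2-TZVP//B3LYP-D3(BJ)/def2-SVP in the gas phase and the energies are given in electronic energy, unless something else is named; a barrier is counted from the reactant at its lowest located minimum. For the whole step the calculation finds a reaction energy of -6.0 kcal/mol in electronic energy between the separate, relaxed molecules of the two sides at ωB97M-V/def2-TZVP//B3LYP-D3(BJ)/def2-SVP in the gas phase.

How high is the climb on the way there? The barrier in electronic energy above the reactant at its lowest located minimum in the gas phase, always with the saddle point and the minima on both sides as optimised at B3LYP-D3(BJ)/def2-SVP, comes to 33.7 kcal/mol at B3LYP-D3(BJ)/def2-SVP, 32.0 kcal/mol at B3LYP-D3(BJ)/def2-TZVP, 34.8 kcal/mol at M06-2X/6-311+G(d,p), 35.0 kcal/mol at ωB97X-D/def2-SVP and 30.3 kcal/mol at ωB97M-V/def2-TZVP. The blind forecast of 32.0 kcal/mol for the barrier in electronic energy above the reactant at its lowest located minimum at ωB97M-V/def2-TZVP//B3LYP-D3(BJ)/def2-SVP in the gas phase lies 1.7 kcal/mol over the calculated value and counts as a hit.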